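Which molecules meet in the step `C[C:3]([CH:9]=[CH2:6])=[CH2:5].c1ccc([CH:4]=[S:2])cc1>>C[C:3]1=[CH:9][CH2:6][S:2][C@H:4](c2ccccc2)[CH2:5]1`, and which bonds change between its two sides?

The reacting atoms form a ring of six atoms: C5, C3, C9, C6, S2 and C4. The step drawn here, read from left to right, is a hetero-Diels-Alder reaction of a diene with a thiocarbonyl compound. Two molecules stand on the left. The diene `[CH2:6]=[CH:9][C:3](=[CH2:5])C` is a chain of four carbon atoms, C5, C3, C9 and C6, with double bonds at C5-C3 and C9-C6 and a single bond at C3-C9. C5 and C6 are its methylene ends; a methyl group stands on C3, and C9 carries a hydrogen. The thiocarbonyl compound `[S:2]=[CH:4]c1ccccc1` has a carbon-sulfur double bond, C4-S2, and C4 carries a phenyl group and a hydrogen. One molecule stands on the right: `C[C:3]1=[CH:9][CH2:6][S:2][C@H:4](c2ccccc2)[CH2:5]1`, a six-membered ring of five carbon atoms and one sulfur atom. Two bonds form. C5-C4 forms between a methylene end of the diene and the thiocarbonyl carbon, and C6-S2 forms between the other methylene end and the sulfur atom. C5-C3 drops to a single bond, C9-C6 drops to a single bond, and C4-S2 drops to a single bond. C3-C9 rises to a double bond. In the product, C4 is drawn as a stereocentre with one configuration.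

Throughout this class two molecules become one; the geometries, the harmonic frequencies and the energies all come from one level, B3LYP-D3(BJ)/def2-SVP in the gas phase; each reaction energy is the difference between the separate, relaxed molecules of the two sides: what the product side has, less what the reactant side has; 298.15 K, every species an ideal gas at 1 atm; the entropy term means minus the temperature times the entropy of the product side less that of the reactant side, so lost entropy shows as a plus. The electronic reaction energy of this step, -36.1 kcal/mol, becomes -19.1 kcal/mol in free energy: the correction amounts to +17.0 kcal/mol. The entropy term alone comes to +14.0 kcal/mol: the product is one molecule where two moved and turned freely, and that motion is now vibration; what is left of the correction, +3.0 kcal/mol, is zero-point energy and thermal enthalpy. Leaving the class aside and counting all 30,148 computed steps in which two molecules become one, none larger than 28 non-hydrogen atoms, +18.1 kcal/mol is the median correction, and from +16.0 kcal/mol to +19.8 kcal/mol lie four in five; where no class is known, the rule by the count of molecules serves: add 18.1 kcal/mol to the electronic reaction energy and keep a margin of 2.1 kcal/mol. That count is mostly of cycloadditions, though, and a whole class of any kind can lie outside its margin, often at about 15 kcal/mol. In this class by itself 160 steps are counted: a median correction of +17.9 kcal/mol, with four in five from +16.9 kcal/mol to +18.9 kcal/mol; this step lies inside that range. The class's rule gives a further step's reaction energy in free energy as its electronic reaction energy plus 17.9 kcal/mol, and its margin is 1.0 kcal/mol, which is that range's greatest distance from the median and holds at least four in five of the counted corrections; it is the correction's spread that the margin measures: how accurate the reaction energy is at this level is another matter. For this step the count of molecules alone leads to -18.0 kcal/mol, the calculation to -19.1 kcal/mol: a gap of 1.1 kcal/mol, inside the count's margin of 2.1 kcal/mol. The class's rule, worked likewise: -36.1 kcal/mol plus 17.9 kcal/mol gives -18.2 kcal/mol, and that lies 0.9 kcal/mol from the computed -19.1 kcal/mol, inside the class's margin of 1.0 kcal/mol; here the class's rule comes nearer.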